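`N#C/[CH:4]=[CH:5]\[CH:2]=[CH:1]/[CH:9]=[CH2:8]`

Bonds to make and break, from the drawing: C8-C4 is the one to make, and the other changes sit along the chain between those two atoms in this reaction: `N#C/[CH:4]=[CH:5]\[CH:2]=[CH:1]/[CH:9]=[CH2:8]>>N#C[C@@H:4]1[CH2:8][CH:9]=[CH:1][CH:2]=[CH:5]1`. The step drawn here, read from left to right, is a 6 pi electrocyclic ring closure.

The reactant is an open chain of six labelled carbons, in the sequence C8, C9, C1, C2, C5, C4, with three double bonds drawn in alternation: C8-C9, C1-C2 and C5-C4. C9-C1 and C2-C5 are drawn single between them. One end, C8, is a methylene end carrying two hydrogens. The other end, C4, carries one hydrogen and the cyano group, the one substituent on the chain. The four inner carbons carry one hydrogen each. As drawn, C5 and C9 stand cis across C1-C2, and the cyano group stands cis to C2 across C5-C4. Nothing in the drawing bears a formal charge.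

C8-C4 forms as the one new sigma bond, joining the two chain ends. No bond breaks. The other five changes are changes of order: C8-C9 drops to a single bond, C1-C2 drops to a single bond, and C5-C4 drops to a single bond, while C9-C1 rises to a double bond and C2-C5 rises to a double bond. The triple bond of the cyano group stays as drawn.

The product is a cyclohexadiene, a six-membered carbon ring closed by C8-C4. C8 is now a ring methylene, and C4 is a ring carbon bearing one hydrogen and the cyano group, drawn as one enantiomer of a stereocentre.

Gas phase, electronic energies, barriers from the reactant at its lowest located minimum; the geometries come from B3LYP-D3(BJ)/def2-SVP. 32.6 kcal/mol at B3LYP-D3(BJ)/def2-SVP, 34.0 kcal/mol at ωB97M-V/def2-TZVP: this step's barrier moves by +1.4 kcal/mol between the two. Over 171 steps of the class, computed alike, that change has a median of +1.8 kcal/mol; its middle eight tenths run from +1.0 kcal/mol to +3.1 kcal/mol: this step lies inside that span. A next step of this class computed alike: its barrier at B3LYP-D3(BJ)/def2-SVP plus the class's median, give or take 1.3 kcal/mol, is what to expect at ωB97M-V/def2-TZVP: it held in eight of ten or more of these steps. On this step itself 32.6 kcal/mol with the median added gives 34.4 kcal/mol, 0.4 kcal/mol from the 34.0 kcal/mol at ωB97M-V/def2-TZVP: within that allowance.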